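Look at the reactant side as drawn, `[H]/N=[C:7](/[O:4][CH2:1][NH2:9])[C:6](=C)C`. You see a single chain: an imidate carbon, C7, bears an imine nitrogen, an isopropenyl group and an oxygen, and that oxygen carries an aminomethyl group. The whole step is `[H]/N=[C:7](/[O:4][CH2:1][NH2:9])[C:6](=C)C>>[NH2+:9]=[CH-:1].C=[CH:6]C.N=[C:7]=[O:4]`. Three fragments come out of one molecule. C1-H1, C7-C6 and C1-O4 break, and C6-H1 forms as the hydrogen of the methylene group passes to the isopropenyl carbon. Five of the six named atoms, C1, H1, C6, C7 and O4, form the ring at the transition state, and N9 hangs outside it on C1. Keep in mind for the fragments that at the product end of the path the product molecules lie side by side in one complex.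

In e, and in the order reactant end of the path, transition state, product end, the named atoms bear these IAO charges, at B3LYP-D3(BJ)/def2-SVP: N9 -0.52, -0.31, -0.29; C1 0.06, -0.05, -0.21; H1 0.14, 0.18, 0.16; C6 -0.02, -0.20, -0.10; C7 0.33, 0.45, 0.47; O4 -0.37, -0.44, -0.40.

Which atom receives the hydrogen H1? It is C6, the substituted carbon of the isopropenyl group, bonded in the reactant to C7, to a methyl group and to the terminal methylene. The calculation finds that among the named atoms C6 has become more negative by 0.18 e on the way to the transition state, more than any other. At the other side of the ring sits N9, the nitrogen of the amino group, attached to C1 and to two hydrogens of its own. For this atom the computed charges say that among the named atoms N9 has become more positive by 0.21 e on the way to the transition state, more than any other.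

Bond by bond, the Wiberg order (IAO basis, at B3LYP-D3(BJ)/def2-SVP) at the reactant end of the path, then at the transition state, then at the product end: C6-H1 0.00, 0.41, 0.92; C1-H1 0.93, 0.50, 0.00; C7-C6 1.01, 0.29, 0.00; C1-O4 0.86, 0.13, 0.01; C1-N9 1.10, 1.69, 1.78; C7-O4 1.08, 1.66, 1.83.

You have four bonds here that form or break, all of them in the ring, and two, C1-N9 and C7-O4, that stay in place in the aminocarbene fragment and in the isocyanic acid fragment. Do the four ring bonds C6-H1, C1-H1, C7-C6 and C1-O4 change in equal measure at the saddle point? By the computed bond orders, the synchronicity at the transition state is 0.82: it is counted only over the bonds that form or break (C6-H1, C1-H1, C7-C6 and C1-O4), not over those that only change their order, and 1 would mean that all of them have gone through the same share of their change in bond order.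

What remains is the cost of taking the imidate chain apart into its three fragments in one step, and for that the computation yields a 92.8 kcal/mol barrier in electronic energy above the minimum at the reactant end of the path at ωB97M-V/def2-TZVP//B3LYP-D3(BJ)/def2-SVP in the gas phase.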